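`COC(=O)[CH:9]=[N+:5]=[N-:8].C[C:2]#[C:7]CO`

Let us put one position on the board: C7, the carbon of the triple bond that carries the group we change. Four groups are tried there, hydroxymethyl, ethyl, methylthio and methoxymethyl, and we write the four partners in that order: `C[C:2]#[C:7]CO`, `C[C:2]#[C:7]CC`, `C[C:2]#[C:7]SC` and `C[C:2]#[C:7]COC`. The other carbon of the triple bond, C2, carries a methyl group in all of them. Each partner meets the same molecule, `COC(=O)[CH:9]=[N+:5]=[N-:8]`. Its C9 bears an ester group and a hydrogen and is bonded to N5, and N5 is bonded to the end atom N8. As drawn, N5 has the formal positive charge and N8 the formal negative charge.

Now we write out the hydroxymethyl case in full, with its labels: `COC(=O)[CH:9]=[N+:5]=[N-:8].C[C:2]#[C:7]CO>>COC(=O)[C@@H:9]1[N:5]=[N:8][C:7](CO)=[C:2]1C`. Let us walk along the drawing. To the right of the arrow, C9 is bonded to C2 and N8 is bonded to C7. Two bonds form, C9-C2 and N8-C7, and the same two form in every member. The reacting atoms C9, N5, N8, C7 and C2 make a ring of five atoms at the transition state. C9-N5 drops to a single bond. C2-C7 drops to a double bond. The formal charges are gone from the drawn product, and its ring holds the ester group and the hydrogen on C9, the methyl group on C2 and the varied group on C7.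

What differs, then, and where does it sit? The varied group is attached directly to a reacting atom, C7, the atom that takes up N8. We can sort the members by what is bonded to C7. In the methylthio member a sulfur stands there, and that sulfur carries a methyl group. In the other three a methylene carbon stands there. That methylene carries an oxygen in two of them: the hydroxymethyl member has a hydrogen on that oxygen, and the methoxymethyl member has a methyl group on it. In the ethyl member the methylene carries a methyl group. That gives us three kinds of group on the board.

Three questions are open for us. How high is each barrier? Which other quantity changes along with it from member to member? How far have the two new bonds come at the saddle point?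

We need our convention in place for the energies: the level is ωB97M-V/def2-TZVP//B3LYP-D3(BJ)/def2-SVP in the gas phase, the energies are given in electronic energy and a barrier is counted from the separated molecules, unless something else is named. We start with the hydroxymethyl and ethyl members side by side: the barrier in electronic energy above the separated molecules at ωB97M-V/def2-TZVP//B3LYP-D3(BJ)/def2-SVP in the gas phase for the ethyl member, 21.4 kcal/mol, is higher than that for the hydroxymethyl member, 20.1 kcal/mol. Next we set the methylthio and methoxymethyl members beside each other: the barrier in electronic energy above the separated molecules at ωB97M-V/def2-TZVP//B3LYP-D3(BJ)/def2-SVP in the gas phase for the methylthio member, 19.0 kcal/mol, and that for the methoxymethyl member, 19.6 kcal/mol, are about the same. Over all four, the board now holds a range of 2.4 kcal/mol between the lowest and the highest value of the barrier in electronic energy above the separated molecules at ωB97M-V/def2-TZVP//B3LYP-D3(BJ)/def2-SVP in the gas phase in the series.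

Let us take one other quantity at a time. N8-C7 is the new bond at the very carbon that carries the group, and we read its distance at the saddle point. The optimised structures have N8-C7 at 2.24 Å at the transition state of the hydroxymethyl member and N8-C7 at 2.20 Å at the transition state of the ethyl member. Beside those we write N8-C7 at 2.28 Å at the transition state of the methylthio member and N8-C7 at 2.22 Å at the transition state of the methoxymethyl member. Does the barrier go along with the N8-C7 distance at the transition state?

Among the four members, in every pair that differs in both, the lower barrier in electronic energy above the separated molecules at ωB97M-V/def2-TZVP//B3LYP-D3(BJ)/def2-SVP in the gas phase goes with the longer N8-C7 distance at the transition state; in one further pair the barrier differs though that distance does not.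

Now C9-C2, the other new bond, at the carbon with the methyl group. In rising order of the length of C9-C2 at the transition state: the methylthio member, 2.22 Å; the hydroxymethyl member, 2.26 Å, and the methoxymethyl member, 2.26 Å, and the ethyl member, 2.28 Å, about the same.

Distances now give way to bond orders, and we fix their meaning here: bond orders are Wiberg bond orders in the IAO basis, at B3LYP-D3(BJ)/def2-SVP. How far has each new bond come at the saddle point? For all of them, the transition state is early in all four members. We go through the members in our order. C9-C2 has covered 30% of the way to its product bond order at the transition state of the hydroxymethyl member, and N8-C7 has covered 27% of the way to its product bond order. C9-C2 has covered 29% of the way to its product bond order at the transition state of the ethyl member, and N8-C7 has covered 28% of the way to its product bond order. At the transition state of the ethyl member, C9-C2 and N8-C7 are about equally far along. C9-C2 has covered 32% of the way to its product bond order at the transition state of the methylthio member, and N8-C7 has covered 25% of the way to its product bond order. C9-C2 has covered 30% of the way to its product bond order at the transition state of the methoxymethyl member, and N8-C7 has covered 27% of the way to its product bond order.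

One quantity remains on our list, the energy between the two sides of the drawn reaction. For the ring with the hydroxymethyl group we write a reaction energy for the hydroxymethyl member of -49.5 kcal/mol in electronic energy between the separate, relaxed molecules of the two sides at ωB97M-V/def2-TZVP//B3LYP-D3(BJ)/def2-SVP in the gas phase. Next comes a reaction energy for the ethyl member of -48.5 kcal/mol in electronic energy between the separate, relaxed molecules of the two sides at ωB97M-V/def2-TZVP//B3LYP-D3(BJ)/def2-SVP in the gas phase. Then we have a reaction energy for the methylthio member of -48.1 kcal/mol in electronic energy between the separate, relaxed molecules of the two sides at ωB97M-V/def2-TZVP//B3LYP-D3(BJ)/def2-SVP in the gas phase. And we add a reaction energy for the methoxymethyl member of -49.2 kcal/mol in electronic energy between the separate, relaxed molecules of the two sides at ωB97M-V/def2-TZVP//B3LYP-D3(BJ)/def2-SVP in the gas phase.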